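`N#CC[CH2:2][C:8](=[O:6])[N-:5][Cl:7]`

Notes to self, on one saddle point and the several numbers it can carry. Start with the anion: N5 holds the formal negative charge and the chlorine Cl7, and it is bonded to the carbonyl carbon C8, which also holds O6. On the other side of C8 sits the methylene carbon C2, the end of a short chain that runs on to a cyano group.

The step as drawn: `N#CC[CH2:2][C:8](=[O:6])[N-:5][Cl:7]>>N#CC[CH2:2][N:5]=[C:8]=[O:6].[Cl-:7]`. As drawn, from left to right, this step is a Hofmann rearrangement of an N-haloamide anion to an isocyanate and a halide ion.

Reading the two sides against each other: C2-N5 forms, C2-C8 breaks and N5-Cl7 breaks, so the chain moves from C8 to N5 and Cl7 leaves as the ion. C8-N5 rises to a double bond, and the product carries N5 and O6 on C8.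

How high is the barrier to all of this? And when I write "the barrier" later, which number do I mean: counted from which point, and at which level?

One line before any energy: the setting, unless another is named: electronic energy, ωB97M-V/def2-TZVP//B3LYP-D3(BJ)/ma-def2-SVP (with p functions on hydrogen), a conductor-like polarizable continuum model of water, with a barrier measured from the reactant at its lowest located minimum; the geometries were optimised in that medium too. In that setting the step has a 24.9 kcal/mol barrier in electronic energy above the reactant at its lowest located minimum at ωB97M-V/def2-TZVP//B3LYP-D3(BJ)/ma-def2-SVP (with p functions on hydrogen) in a conductor-like polarizable continuum model of water.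

Now the starting point of the count. The reactant is one anion, with one partner only. The minimum at the reactant end of the path is a starting point of its own. Counted from it, the step shows a 24.5 kcal/mol barrier in electronic energy above the minimum at the reactant end of the path at ωB97M-V/def2-TZVP//B3LYP-D3(BJ)/ma-def2-SVP (with p functions on hydrogen) in a conductor-like polarizable continuum model of water.

Next, what do other levels give on the same geometries? One set of structures, the saddle point and the minima on both sides as optimised at B3LYP-D3(BJ)/ma-def2-SVP (with p functions on hydrogen), gives a barrier in electronic energy above the reactant at its lowest located minimum in a conductor-like polarizable continuum model of water of 18.7 kcal/mol at B3LYP-D3(BJ)/ma-def2-SVP (with p functions on hydrogen), 20.1 kcal/mol at B3LYP-D3(BJ)/def2-TZVP, 23.6 kcal/mol at PBE0-D3(BJ)/def2-TZVP and 24.9 kcal/mol at ωB97M-V/def2-TZVP.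

Last, where the step leads. The path closes with a reaction energy of -36.3 kcal/mol in electronic energy between the minima at the two ends of the path at ωB97M-V/def2-TZVP//B3LYP-D3(BJ)/ma-def2-SVP (with p functions on hydrogen) in a conductor-like polarizable continuum model of water. The step shows a reaction energy of -43.5 kcal/mol in electronic energy between the minima at the two ends of the path at B3LYP-D3(BJ)/ma-def2-SVP (with p functions on hydrogen) in a conductor-like polarizable continuum model of water.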